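`C/[N:2]=[N+:5](\C)[N-:3]C(=O)C(F)(F)F.C[C:8]#[C:9]C(F)(F)F`

Start with what is drawn. The nitrogen chain of `C/[N:2]=[N+:5](\C)[N-:3]C(=O)C(F)(F)F` has N5 in the middle, with a formal positive charge and a methyl group. N2 at one end carries a methyl group. N3 at the other end carries a formal negative charge and a trifluoroacetyl group. The alkyne has a methyl group on C8, and C9 carries the group that is changed: trifluoromethyl in `C[C:8]#[C:9]C(F)(F)F`, oxazol-2-yl in `C[C:8]#[C:9]c1ncco1`. N2-C9 forms and N3-C8 forms, closing a ring of five atoms. The change therefore sits directly on an atom that gains a bond.

The forecaster reasoned that the barrier would depend mostly on how low the empty orbital of the alkyne lay and how well the group on C9 took up negative charge. It expected the trifluoromethyl group to pull that orbital down sharply. It expected a milder pull from the oxazol-2-yl group. The forecaster also thought that some conjugation between that ring and the alkyne would be lost on the way to the transition state. It further reasoned that the flat, polar ring would bind the charged partner more tightly in the complex. The forecaster concluded that the trifluoromethyl member would have the lower barrier and guessed a size for the gap.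

Energies are given in electronic energy at ωB97M-V/def2-TZVP//B3LYP-D3(BJ)/def2-SVP in the gas phase, unless something else is named, and a barrier is counted from the complex of the two partners. The blind forecast that the trifluoromethyl member would have the lower barrier holds: the barrier in electronic energy above the complex of the two partners at ωB97M-V/def2-TZVP//B3LYP-D3(BJ)/def2-SVP in the gas phase for the oxazol-2-yl member, 21.2 kcal/mol, is higher than that for the trifluoromethyl member, 17.3 kcal/mol. On the size of the gap, the blind forecast of 2.0 kcal/mol for the gap by which the trifluoromethyl member would lie below the other, both barriers taken in electronic energy above the complex of the two partners at ωB97M-V/def2-TZVP//B3LYP-D3(BJ)/def2-SVP in the gas phase, came out 1.9 kcal/mol too small, which counts as a hit. Going from one member to the other, the barrier in electronic energy above the complex of the two partners at ωB97M-V/def2-TZVP//B3LYP-D3(BJ)/def2-SVP in the gas phase of the oxazol-2-yl member lies 3.9 kcal/mol above that of the trifluoromethyl member.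

What do the two transition states look like? Bond orders are Wiberg bond orders in the IAO basis and charges are IAO charges, at B3LYP-D3(BJ)/def2-SVP. The changed group stands on C9, and the bond to look at now is N2-C9. N2-C9 at the transition state of the oxazol-2-yl member, 2.20 Å, is longer than that bond at the transition state of the trifluoromethyl member, 2.13 Å. Then comes the other new bond, N3-C8, at the carbon with the methyl group. N3-C8 at the transition state of the oxazol-2-yl member, 2.09 Å, is shorter than that bond at the transition state of the trifluoromethyl member, 2.19 Å.

Now set the two new bonds against each other within one member. N2-C9 at the transition state of the trifluoromethyl member, 2.13 Å, is shorter than N3-C8, 2.19 Å. N2-C9 and N3-C8 are about equally far along at the transition state of the trifluoromethyl member. N3-C8 at the transition state of the oxazol-2-yl member, 2.09 Å, is shorter than N2-C9, 2.20 Å. For the place of the saddle point along the path, the transition state is early in both members.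

Next, the charges on the reacting atoms. On the carbon that holds the changed group, the charge on C9 at the transition state of the trifluoromethyl member, -0.15 e, is more negative than that at the transition state of the oxazol-2-yl member, -0.10 e. The two members are about the same in the charge on N2, the charge on N3 and the charge on C8, all at the transition state.

The step ends in the five-membered ring, and the reaction energy in electronic energy between the minima at the two ends of the path at ωB97M-V/def2-TZVP//B3LYP-D3(BJ)/def2-SVP in the gas phase for the oxazol-2-yl member, -45.4 kcal/mol, is higher than that for the trifluoromethyl member, -48.2 kcal/mol.

The same pair can also be read at the level of the geometries. The trifluoromethyl member has a barrier of 14.9 kcal/mol in electronic energy above the complex of the two partners at B3LYP-D3(BJ)/def2-SVP in the gas phase for the trifluoromethyl member. The oxazol-2-yl member has a barrier of 19.4 kcal/mol in electronic energy above the complex of the two partners at B3LYP-D3(BJ)/def2-SVP in the gas phase for the oxazol-2-yl member.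

Does the N2-C9 distance at the transition state go along with the barrier here?

In this pair the lower barrier in electronic energy above the complex of the two partners at ωB97M-V/def2-TZVP//B3LYP-D3(BJ)/def2-SVP in the gas phase goes with the shorter N2-C9 distance at the transition state.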